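Start with the drawing: `CC(N)(O[CH2:4][CH3:1])[N:9]=[O:8]>>CC1(N)O[CH:4]([CH3:1])[N:9]1[OH:8]`. On the left, C4 is the methylene carbon of an ethoxy group. It carries H4 and is bonded to the ethoxy oxygen, and its neighbour C1 is the methyl carbon that carries H1. That oxygen sits on a carbon that also holds a methyl group, an amino group and a nitroso group. The nitroso group is made up of N9 and O8, drawn with a double bond between them. On the right, C4 is bonded to N9, and this closes a four-membered ring of C4, N9, the carbon with the methyl and amino groups, and the oxygen. O8 is now a hydroxyl group on N9 and carries the former H1. C1 has given H1 to O8 and taken H4 from C4, so it is again a methyl carbon, this time a substituent on the ring.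

Three bonds form: C4-N9, O8-H1 and C1-H4. Two break: C4-H4 and C1-H1. N9-O8 drops to a single bond. So the step moves two hydrogens and closes a ring.

For the energies that come next, barriers are counted from the minimum at the reactant end of the path; unless something else is named they are given in electronic energy, in the gas phase, at B3LYP-D3(BJ)/def2-SVP. Bond orders are Wiberg bond orders in the IAO basis. Follow the path by C4, N9, H1 and O8: at 8% of the stretch of the path in which the bonds change the electronic energy at B3LYP-D3(BJ)/def2-SVP in the gas phase is 39.5 kcal/mol above the minimum at the reactant end of the path, with C1-H4 at 1.89 Å (bond order 0.01), C4-N9 at 2.09 Å (0.10), O8-H1 at 1.65 Å (0.07), C4-H4 at 1.11 Å (0.88), C1-H1 at 1.09 Å (0.88).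

Where does the transition state lie? The transition state lies at 50% of the stretch of the path in which the bonds change. How high is it? The calculation gives an 84.9 kcal/mol barrier in electronic energy above the minimum at the reactant end of the path at B3LYP-D3(BJ)/def2-SVP in the gas phase, and beside that stands an 87.6 kcal/mol barrier in electronic energy above the minimum at the reactant end of the path at ωB97M-V/def2-TZVP//B3LYP-D3(BJ)/def2-SVP in the gas phase. Counting C4-N9, O8-H1 and the other bonds as one group, how far have they come there? The several forming and breaking bonds have made 49% of their change in bond order at the transition state, on average: by that measure (under 40% early, over 60% late) it is central; where it lies on the way, in per cent of the stretch, is another measure.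

Do the bonds change together or one after the other? Along the path C4-N9 and C4-H4 change together. On C4, C4-N9 reaches half of its change at 49% of the stretch of the path in which the bonds change and C4-H4 reaches half of its change at 50% of that stretch. At C1, C1-H4 reaches half of its change at 56% of that stretch and C1-H1 reaches half of its change at 48% of that stretch. At O8, O8-H1 reaches half of its change at 49% of that stretch. The path runs in one stage. Which of the two new bonds to carbon, C4-N9 or C1-H4, has come further at the transition state? At the transition state, C1-H4 is less advanced than C4-N9.

Look now at C1-H4 and O8-H1, the two new bonds to hydrogen: at 92% of the stretch of the path in which the bonds change the electronic energy at B3LYP-D3(BJ)/def2-SVP in the gas phase is 30.7 kcal/mol above the minimum at the reactant end of the path, with C1-H4 at 1.12 Å (bond order 0.88), C4-N9 at 1.70 Å (0.86), O8-H1 at 0.97 Å (0.80), C4-H4 at 1.77 Å (0.04), C1-H1 at 1.76 Å (0.06). The point at 92% of that stretch is not the path's end: its energy stands 36.3 kcal/mol above the minimum at the product end of the path. In the calculation, the step as a whole comes with a reaction energy in electronic energy between the minima at the two ends of the path at B3LYP-D3(BJ)/def2-SVP in the gas phase that comes to -5.6 kcal/mol.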